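`[CH:1]#[N+:3][S-:2].CCC[C:6]1=[CH:9]CCC1`

Which bonds have to be made and broken, with C1-C6 and S2-C9 as the new ones, in `[CH:1]#[N+:3][S-:2].CCC[C:6]1=[CH:9]CCC1>>CCC[C@:6]12CCC[C@H:9]1[S:2][N:3]=[CH:1]2`?

The step drawn here, read from left to right, is a 1,3-dipolar cycloaddition of a nitrile sulfide to an alkene.

What are the two molecules? In the nitrile sulfide, C1 carries one hydrogen and a triple bond to N3. N3 bears a formal positive charge, and S2, bonded to N3, bears a formal negative charge. The alkene is a cyclopentene with a propyl group on C6 and one hydrogen on C9, and its double bond is C6-C9.

Where do the new bonds go? C1, the carbon end of the nitrile sulfide, joins C6, the ring carbon with the propyl group. S2 joins C9, the ring carbon with the hydrogen.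

What becomes of the multiple bonds? No bond breaks outright. C6-C9 drops to a single bond, and C1-N3, triple in the reactant, is double in the product. The product as drawn carries neither formal charge.

What is the product? A five-membered ring of C1, N3, S2, C9 and C6 shares C6-C9 with the five-membered carbocycle, and the configuration is defined at C6 and C9.

The geometries are those optimised in the gas phase, and a solvent model enters by single-point energies on them; one level serves throughout, B3LYP-D3(BJ)/def2-SVP, and the energies are electronic; as its zero a barrier has the separated molecules.

This step's barrier is 5.1 kcal/mol in the gas phase and 6.1 kcal/mol in a conductor-like polarizable continuum model of toluene: the change of medium shifts the barrier by +1.0 kcal/mol.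

Taking the 570 counted steps of the class together, the shifts centre on a median of +1.4 kcal/mol, with eight of ten inside +0.9 kcal/mol to +2.3 kcal/mol; this step belongs to those counted and lies within that span.

Should a further step of the class come up, the class's rule gives that step's barrier in the conductor-like model of toluene as the one in the gas phase plus 1.4 kcal/mol, plus or minus 0.9 kcal/mol, the span's greatest distance from the median; the margin tells how well the one medium's barrier can stand in for the other's, nothing on the continuum model's accuracy; more than half of the median shift is margin here (0.9 kcal/mol of 1.4 kcal/mol): the direction carries to a further step, the size much less so.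

Worked through for this step, 5.1 kcal/mol plus 1.4 kcal/mol equals 6.5 kcal/mol; the barrier computed in the conductor-like model of toluene is 6.1 kcal/mol, a distance of 0.4 kcal/mol, inside the margin; the barrier in the gas phase, left as it is, lies 1.0 kcal/mol from the value computed in the conductor-like model of toluene.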